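`[N-:1]=[N+:3]=[O:2].C[C:9]#[C:7]c1ccc(Br)cc1`

The bonds change in a ring of five atoms at the saddle point: N1, N3 and O2 come from `[N-]=[N+]=O`, C7 and C9 from `CC#Cc1ccc(Br)cc1`. Drawn in full, with the reacting atoms labelled, the step is `[N-:1]=[N+:3]=[O:2].C[C:9]#[C:7]c1ccc(Br)cc1>>C[c:9]1[o:2][n:3][n:1][c:7]1-c1ccc(Br)cc1`.

As drawn, from left to right, this step is a 1,3-dipolar cycloaddition of nitrous oxide to an alkyne.

Which bonds does the drawing ask for? Two bonds form, O2-C9 and N1-C7. The chain of the first partner runs N1, N3, O2, and its two ends are the atoms that reach the alkyne. C9 carries the methyl group, and C7 carries the bromophenyl ring. In the product these two carbons stand side by side in the new ring, and N3 lies between O2 and N1.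

Where was the structure of the saddle point found? The saddle point and the minima on both sides were optimised at B3LYP-D3(BJ)/def2-SVP, and every other level is a single point on those geometries. Three questions remain open. How high is the barrier at each level? What reaction energy goes with each? How far does the barrier at each other level lie from the value at the level of the geometry?

The barriers come next. Unless something else is named, barriers are counted from the complex of the two partners and given in electronic energy, in the gas phase, at B3LYP-D3(BJ)/def2-SVP. At the level of the geometry, the calculation gives a barrier that comes to 29.0 kcal/mol in electronic energy above the complex of the two partners at B3LYP-D3(BJ)/def2-SVP in the gas phase.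

And with the other functional on the same basis set? On those geometries, the answer is a barrier that comes to 29.4 kcal/mol in electronic energy above the complex of the two partners at PBE0-D3(BJ)/def2-SVP//B3LYP-D3(BJ)/def2-SVP in the gas phase.

And with the other basis set on that second functional? On the same geometries, the calculation yields a barrier that comes to 30.7 kcal/mol in electronic energy above the complex of the two partners at PBE0-D3(BJ)/def2-TZVP//B3LYP-D3(BJ)/def2-SVP in the gas phase.

What of the two ends of the path? The starting level gives a reaction energy that comes to -39.7 kcal/mol in electronic energy between the minima at the two ends of the path at B3LYP-D3(BJ)/def2-SVP in the gas phase. Next stands a reaction energy that comes to -45.8 kcal/mol in electronic energy between the minima at the two ends of the path at PBE0-D3(BJ)/def2-SVP//B3LYP-D3(BJ)/def2-SVP in the gas phase. The third value is a reaction energy that comes to -43.5 kcal/mol in electronic energy between the minima at the two ends of the path at PBE0-D3(BJ)/def2-TZVP//B3LYP-D3(BJ)/def2-SVP in the gas phase.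

How far does the second barrier lie from the reference? With B3LYP-D3(BJ)/def2-SVP as the reference, PBE0-D3(BJ)/def2-SVP//B3LYP-D3(BJ)/def2-SVP moves the barrier, counted from the complex of the two partners, by no more than 0.4 kcal/mol, in electronic energy in the gas phase: the two values count as about the same.

And the third barrier? With B3LYP-D3(BJ)/def2-SVP as the reference, PBE0-D3(BJ)/def2-TZVP//B3LYP-D3(BJ)/def2-SVP gives a barrier, counted from the complex of the two partners, that is 1.7 kcal/mol higher, in electronic energy in the gas phase.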